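`CO[c:8]1[cH:7][cH:9]o[cH:3]1.CC(C)OC[CH:1]=[O:5]`

Two bonds have to be made, C9-C1 and C3-O5, in `CO[c:8]1[cH:7][cH:9]o[cH:3]1.CC(C)OC[CH:1]=[O:5]>>CO[C:8]1=[CH:7][C@@H:9]2O[C@H:3]1[O:5][C@@H:1]2COC(C)C`. None has to break outright: C9-C7, C8-C3 and C1-O5 each drop to a single bond, and C7-C8 rises to a double bond.

The step drawn here, read from left to right, is a hetero-Diels-Alder reaction of a diene with a heterodienophile.

Where do these atoms stand in the structures? In the five-membered ring of `CO[c:8]1[cH:7][cH:9]o[cH:3]1`, C3 and C9 are the two carbons bonded to the ring oxygen, and the methoxy group stands on C8. In `CC(C)OC[CH:1]=[O:5]`, C1 is the aldehyde carbon, O5 is its oxygen, and C1 carries the isopropoxymethyl chain. In `CO[C:8]1=[CH:7][C@@H:9]2O[C@H:3]1[O:5][C@@H:1]2COC(C)C` the old ring oxygen is still bonded to C3 and C9, and C3, C8, C7, C9, C1 and O5 make up a new six-membered ring.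

What lies between the two sides? The calculation locates a saddle point, optimised along with the minima on both sides at B3LYP-D3(BJ)/def2-SVP. At this saddle point the reacting atoms form a ring of six atoms, and its shape is endo. Every other level named below is a single point on those structures.

How high is the saddle point, and what is the energy of the step as a whole? The level is B3LYP-D3(BJ)/def2-SVP in the gas phase, the energies are given in electronic energy and a barrier is counted from the separated molecules, unless something else is named. The calculation gives a barrier of 19.5 kcal/mol at B3LYP-D3(BJ)/def2-SVP in the gas phase, in electronic energy, above the separated molecules. The step as a whole comes to a reaction energy of -2.1 kcal/mol at B3LYP-D3(BJ)/def2-SVP in the gas phase, in electronic energy, between the separate, relaxed molecules of the two sides.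

What happens to these numbers if the functional stays and the basis set changes? The computed climb is now a barrier of 18.2 kcal/mol at B3LYP-D3(BJ)/6-31G(d)//B3LYP-D3(BJ)/def2-SVP in the gas phase, in electronic energy, above the separated molecules. For the step as a whole there is a reaction energy of -4.3 kcal/mol at B3LYP-D3(BJ)/6-31G(d)//B3LYP-D3(BJ)/def2-SVP in the gas phase, in electronic energy, between the separate, relaxed molecules of the two sides. From B3LYP-D3(BJ)/def2-SVP to B3LYP-D3(BJ)/6-31G(d)//B3LYP-D3(BJ)/def2-SVP the barrier, counted from the separated molecules, falls by 1.3 kcal/mol; both barriers are in electronic energy in the gas phase.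

And if the basis set stays and the functional changes? Now the saddle point lies at a barrier of 15.9 kcal/mol at PBE0-D3(BJ)/def2-SVP//B3LYP-D3(BJ)/def2-SVP in the gas phase, in electronic energy, above the separated molecules. The two sides are separated by a reaction energy of -10.1 kcal/mol at PBE0-D3(BJ)/def2-SVP//B3LYP-D3(BJ)/def2-SVP in the gas phase, in electronic energy, between the separate, relaxed molecules of the two sides. From B3LYP-D3(BJ)/def2-SVP to PBE0-D3(BJ)/def2-SVP//B3LYP-D3(BJ)/def2-SVP the barrier, counted from the separated molecules, falls by 3.6 kcal/mol; both barriers are in electronic energy in the gas phase.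

Two levels remain, and each changes both the functional and the basis set. What does the first of them give? Its calculation yields a barrier of 23.0 kcal/mol at M06-2X/def2-TZVP//B3LYP-D3(BJ)/def2-SVP in the gas phase, in electronic energy, above the separated molecules. The step as a whole stands at a reaction energy of -4.7 kcal/mol at M06-2X/def2-TZVP//B3LYP-D3(BJ)/def2-SVP in the gas phase, in electronic energy, between the separate, relaxed molecules of the two sides. From B3LYP-D3(BJ)/def2-SVP to M06-2X/def2-TZVP//B3LYP-D3(BJ)/def2-SVP the barrier, counted from the separated molecules, rises by 3.5 kcal/mol; both barriers are in electronic energy in the gas phase.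

What of the second? The saddle point here comes out with a barrier of 22.7 kcal/mol at ωB97X-D/6-311+G(d,p)//B3LYP-D3(BJ)/def2-SVP in the gas phase, in electronic energy, above the separated molecules. For the two sides the computed value is a reaction energy of -3.9 kcal/mol at ωB97X-D/6-311+G(d,p)//B3LYP-D3(BJ)/def2-SVP in the gas phase, in electronic energy, between the separate, relaxed molecules of the two sides. From B3LYP-D3(BJ)/def2-SVP to ωB97X-D/6-311+G(d,p)//B3LYP-D3(BJ)/def2-SVP the barrier, counted from the separated molecules, rises by 3.2 kcal/mol; both barriers are in electronic energy in the gas phase.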